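Groups at the reacting atoms, straight from the drawing: `C/[N:9]=[N+:7](\C)[N-:3]C(=O)C(F)(F)F.C/[CH:5]=[CH:6]/CC#N>>C[N:9]1[N:7](C)[N:3](C(=O)C(F)(F)F)[C@H:6](CC#N)[C@H:5]1C`. As drawn, from left to right, this step is a 1,3-dipolar cycloaddition of an azimine to an alkene.

The azimine `C/[N:9]=[N+:7](\C)[N-:3]C(=O)C(F)(F)F` is a chain of three nitrogens. N9 at one end carries a methyl group and is double-bonded to N7, the central atom, which has a methyl group of its own and the formal positive charge. N3 at the other end has the formal negative charge and a trifluoroacetyl group, attached through its carbonyl carbon. The alkene `C/[CH:5]=[CH:6]/CC#N` is drawn trans, with one hydrogen on each of C5 and C6. C5 bears a methyl group. C6 bears a cyanomethyl group: a methylene, then the cyano group, which stands one atom away from the reacting carbon.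

The pairing is N9 with C5 and N3 with C6, so the methylated end of the nitrogen chain meets the methylated alkene carbon, and the acylated end meets the carbon with the cyanomethyl group. Two bonds form: N9-C5 and N3-C6. N9-N7 drops to a single bond, and C5-C6 drops to a single bond. The transition state is exo, and at the saddle point the reacting atoms form a ring of five atoms.

New in the product `C[C@@H:5]1[C@@H:6](CC#N)[N:3](C(=O)C(F)(F)F)[N:7](C)[N:9]1C` is a saturated five-membered ring of three nitrogens and two carbons, with neither formal charge left, and C5 and C6 are now stereocentres, each with a hydrogen and its old group.

Counted from the complex of the two partners: electronic energies, gas phase, geometries from B3LYP-D3(BJ)/def2-SVP throughout. Counted from the separated molecules this step's barrier at B3LYP-D3(BJ)/def2-SVP is 0.9 kcal/mol: the two first bind to a complex 14.9 kcal/mol below them, and it is from that complex that the climb to the saddle point starts; so the barriers here count from it. One caution: in a basis of this size each partner borrows the other's basis functions once the two are close, which lowers the complex and the transition state by a few kcal/mol against the separated molecules (basis-set superposition). This step's barrier reads 15.8 kcal/mol at B3LYP-D3(BJ)/def2-SVP and 20.1 kcal/mol at ωB97M-V/def2-TZVP, a move by +4.3 kcal/mol. Of its class 186 steps are computed alike: for them that move has a median of +4.7 kcal/mol, and eight of ten lie between +2.8 kcal/mol and +6.3 kcal/mol: this step lies inside that span. For a next step of this class computed alike: add the class's median to the barrier at B3LYP-D3(BJ)/def2-SVP and allow for 1.9 kcal/mol: in eight of ten or more of these steps the sum lay that near the barrier at ωB97M-V/def2-TZVP. On this step itself 15.8 kcal/mol with the median added gives 20.5 kcal/mol, 0.4 kcal/mol from the 20.1 kcal/mol at ωB97M-V/def2-TZVP: within that allowance; taken as it is, the barrier at B3LYP-D3(BJ)/def2-SVP misses that at ωB97M-V/def2-TZVP by 4.3 kcal/mol; this step is one of the 186 steps counted.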